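Bonds to make and break in `C[C:5](=O)[OH:3].N[CH:4](O)O>>C[C:5](=O)[C:4](N)(O)O.[OH2:3]`: C4-C5 forms, H4-O3 forms, C4-H4 breaks and C5-O3 breaks. The class of this step gathers steps that start from two molecules, drawn from a public data set and recomputed alike, in each of which, as here, a carbon-carbon bond forms, a hydrogen-oxygen bond forms, a carbon-hydrogen bond breaks and a carbon-oxygen bond breaks. The class takes in which changing bonds share an atom and leaves out all else in a structure; in size the members go up to 10 non-hydrogen atoms. The first molecule is acetic acid, with C5 as its carboxyl carbon. C5 carries a methyl group, a doubly bonded oxygen and the hydroxyl oxygen O3, and O3 in turn carries one hydrogen. The other molecule is aminomethanediol, a one-carbon compound. Its carbon, C4, carries an amino group, two hydroxyl groups and the hydrogen H4, which is the one hydrogen on that carbon. Every bond at C4 is a single bond, while C5 has its carbon-oxygen double bond. At the saddle point C4, H4, O3 and C5 form a ring of four atoms. What is new in the main product is the C4-C5 bond: C5 is now a ketone carbon holding C4 where O3 stood, and C4 holds C5 where H4 stood. The second product is water, made of O3, H4 and the hydrogen O3 already had. Electronic energies in the gas phase, barriers from the separated molecules; both levels on geometries from B3LYP-D3(BJ)/def2-SVP. 78.7 kcal/mol at M06-2X/def2-TZVP, 78.2 kcal/mol at ωB97M-V/def2-TZVP: this step's barrier moves by -0.5 kcal/mol between the two. The 72 steps of its class computed alike show -0.8 kcal/mol in the median for that change, eight of ten between -1.4 kcal/mol and -0.3 kcal/mol: this step lies inside that span. The barrier at M06-2X/def2-TZVP with the class's median added came within 0.6 kcal/mol of the barrier at ωB97M-V/def2-TZVP in eight of ten or more of these steps: allow for as much on a next step of the class. 0.5 kcal/mol is this step's miss with nothing added, 0.3 kcal/mol its miss with the median added (78.7 kcal/mol gives 77.9 kcal/mol, against 78.2 kcal/mol at ωB97M-V/def2-TZVP); the second is within the allowance. This step belongs to the 72 steps counted.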